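Student: How close can somebody get to the barrier and the transition state of this step from the drawn structures alone?

A good case to try that on. Let us begin with what the forecaster could see, and what not. It saw the reaction as drawn, `C[C:1](=O)[CH2:7]C[C:4](=O)[O:5]O>>O=[C:4]1C[CH2:7]1.C[C:1](=O)[O:5]O`, the list of bonds that change, and the setting of the calculation. It saw no energy, no length and no bond order. The reactant is `C[C:1](=O)[CH2:7]C[C:4](=O)[O:5]O`. In it the methylene carbon C7 is bonded to the ketone carbon C1, and the peroxy oxygen O5 is bonded to the other carbonyl carbon, C4. One further methylene group stands between C7 and C4. The products are `O=[C:4]1C[CH2:7]1`, a three-membered ring that holds a carbonyl carbon, and `C[C:1](=O)[O:5]O`. Setting the two sides next to each other, two bonds form and two break. C7-C4 forms and C1-O5 forms. C7-C1 breaks and C4-O5 breaks. The four reacting atoms make a ring of four atoms at the transition state.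

Now the reasoning from the structures. The forecaster pictured a swap of partners within a tight array of four atoms. It reasoned that nothing in the molecule would help such a swap. The forecaster argued that a strong carbon-carbon bond would have to be given up while a small ring is built. A very high barrier was therefore expected. The forecaster thought that both carbonyl carbons could take up electron density, and it reasoned that this should keep the barrier from going higher still. The products were expected to lie well above the reactant, so the transition state should look like the products. The forecaster concluded that the transition state would be late. The breaking bond C7-C1 was accordingly expected to be substantially stretched. The new bond C7-C4 was expected to be well along, though longer than a ring bond of the product. The forecaster reasoned that the short distance across the bridging methylene group should make such a contact easy to reach.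

The saddle point and the energies are the RGD1 data set's: electronic energies at B3LYP-D3/TZVP in the gas phase, each side as the set optimised it, each molecule on its own. The set assigned the saddle point to this reaction with a trained classifier and reports no path followed from it at a DFT level. Bond orders (Wiberg, IAO basis) and IAO charges are ours, at B3LYP-D3(BJ)/def2-SVP on the set's geometries.

We take the geometry before the energies, and the ring-closing bond comes up at once. The optimised saddle point has C7-C4 measuring 1.78 Å at the transition state. On this length, the forecast of 1.75 Å for C7-C4 came out 0.03 Å too short, which counts as a hit. The carbon-carbon bond that is given up is the next to ask about, and the same structure shows C7-C1 measuring 2.34 Å. The forecast of 2.15 Å for C7-C1 came out 0.19 Å too short. The two bonds to the peroxy oxygen complete the ring of four, with C1-O5 measuring 1.76 Å and C4-O5 measuring 1.62 Å.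

Lengths of different kinds of bond are awkward to set side by side, and bond orders serve here. For the two forming bonds, the bond order of C7-C4 at the transition state, 0.53, is larger than that of C1-O5, 0.45. For the two breaking bonds, the bond order of C7-C1 at the transition state, 0.24, is smaller than that of C4-O5, 0.62. Each bond order can be turned into a share of that bond's own change between reactant and product. On the forming pair: C7-C4 has made 54% of its change in bond order at the transition state, and C1-O5 has made 43% of its change in bond order. On the breaking pair: C7-C1 has made 75% of its change in bond order, and C4-O5 has made 42% of its change in bond order. Two orderings can be stated from these shares. At the transition state, C7-C1 is further along than C1-O5. Likewise, at the transition state, C7-C1 is further along than C4-O5. Over the whole ring, the four forming and breaking bonds have made 54% of their change in bond order on average at the transition state. Where the saddle point stands between the two sides is thereby addressed: the blind forecast that the transition state would be late does not hold: this is a central transition state.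

That leaves the energies. Between reactant and products the calculation gives a reaction energy that comes to 48.1 kcal/mol. For the back reaction there is a reverse barrier of 42.4 kcal/mol above the separate products. In the forward direction the saddle point stands for a 90.5 kcal/mol barrier above the reactant. As to your question about the height, the blind forecast of 90.0 kcal/mol for the barrier came out 0.5 kcal/mol too low, which counts as a hit.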